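In `C[C:7](=O)[O:9]/[C:8](C)=[CH:4]\[C:2](CC#N)=[O:1]>>C[C:7](=O)[O:1]/[C:2](CC#N)=[CH:4]\[C:8](C)=[O:9]`, O1-C7 forms and O9-C7 breaks. As drawn, from left to right, this step is a 1,5-shift of an acyl group between the two oxygens of an enol ester of a 1,3-dicarbonyl compound.

In the reactant `C[C:7](=O)[O:9]/[C:8](C)=[CH:4]\[C:2](=[O:1])CC#N`, the acyl group is an acetyl group: C7 bears a methyl group and a carbonyl oxygen, and its remaining single bond runs to O9. O9 is the ester oxygen and links C7 to C8. C8 bears a methyl group and O9, and it is doubly bonded to C4. C4 carries one hydrogen and is singly bonded to C2. C2 is a ketone carbon, doubly bonded to O1, and it also bears a cyanomethyl group, a methylene carbon that carries the cyano group. As drawn, O9 and C2 stand cis across the C4-C8 double bond. The five atoms O1, C2, C4, C8 and O9 make up an open chain with an oxygen at each end, and C7 is attached to the O9 end. Neither molecule holds a ring. The methyl group on C8, the cyanomethyl group on C2, and the methyl group and carbonyl oxygen on C7 stay on their carbons throughout.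

The acetyl group is then bonded to the other end of the chain. In the same step, C2-C4 rises to a double bond, C4-C8 drops to a single bond, O1-C2 drops to a single bond, and C8-O9 rises to a double bond. In the product `C[C:8](=[O:9])/[CH:4]=[C:2](/CC#N)[O:1][C:7](C)=O`, O1 is the ester oxygen between C7 and C2, C8 is a ketone carbon with O9 as its carbonyl oxygen, and O1 and C8 stand cis across the C2-C4 double bond.

Both barriers count from the reactant at its lowest located minimum, at B3LYP-D3(BJ)/def2-SVP in the gas phase, with geometries and harmonic frequencies of that level; in this class one molecule passes through the saddle point. The energy that vibrations keep at absolute zero, the zero-point energy, differs between starting point and saddle point: that difference is added. In electronic energy 13.0 kcal/mol, with zero-point energy 12.5 kcal/mol: this reaction's correction comes to -0.5 kcal/mol. 213 reactions of the class are counted: their median correction is -0.5 kcal/mol, and four of five run from -0.9 kcal/mol to -0.3 kcal/mol. What to try on a further reaction of the class: take off 0.5 kcal/mol, allow a margin of 0.4 kcal/mol; at least four cases in five stayed inside that. Here: 12.5 kcal/mol with the median correction, 12.5 kcal/mol by the calculation: 0.0 kcal/mol apart, inside the margin.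

How often such an estimate holds was counted on some computed cases of the class; for further cases it may hold less often.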